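`C[S:3]Cc1ccco1.COC(=O)[CH2:5][Cl:4]`

As drawn, the sulfur S3 carries a methyl group and a methylene that leads to a furan ring, and it bears no charge. The carbon C5 is a methylene with the chlorine Cl4 on one side and the ester group on the other. The reaction as drawn is `C[S:3]Cc1ccco1.COC(=O)[CH2:5][Cl:4]>>COC(=O)[CH2:5][S@@+:3](C)Cc1ccco1.[Cl-:4]`. On the right, S3 holds three carbon substituents and a positive charge, and Cl4 stands free as a chloride anion. The S3-C5 bond forms and the C5-Cl4 bond breaks.

The step drawn here, read from left to right, is a bimolecular alkylation of a sulfide by an alkyl halide to a sulfonium salt.

From the structures one would expect the carbonyl next to C5 to take up part of the developing negative charge at the transition state, and that should make this chloride a reactive one. The forecaster judged the sulfide to be soft and polarizable, and it reasoned that such a sulfur would still be a weaker nucleophile than an amine. The furan ring was expected to withdraw electron density from S3. Chloride was expected to be a reasonable leaving group. The forecaster concluded that the barrier would lie above what a strong amine nucleophile would meet on the same substrate. The forecaster argued that turning two neutral molecules into a cation and an anion would cost energy, and that the polar medium would recover much of that cost but not all of it. It expected the products to lie above the reactants.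

From here on, energies are given in electronic energy at ωB97M-V/def2-TZVP//B3LYP-D3(BJ)/ma-def2-SVP (with p functions on hydrogen) in a conductor-like polarizable continuum model of acetonitrile, unless something else is named, and a barrier is counted from the separated molecules; the geometries were optimised in that medium too. For this saddle point the calculation finds a 20.6 kcal/mol barrier in electronic energy above the separated molecules at ωB97M-V/def2-TZVP//B3LYP-D3(BJ)/ma-def2-SVP (with p functions on hydrogen) in a conductor-like polarizable continuum model of acetonitrile. The blind forecast of 21.0 kcal/mol for the barrier in electronic energy above the separated molecules at ωB97M-V/def2-TZVP//B3LYP-D3(BJ)/ma-def2-SVP (with p functions on hydrogen) in a conductor-like polarizable continuum model of acetonitrile was 0.4 kcal/mol too high, which counts as a hit.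

The same saddle point can be counted in other kinds of energy, beginning from this electronic value. Going from electronic energy to electronic energy with zero-point energy at B3LYP-D3(BJ)/ma-def2-SVP (with p functions on hydrogen) in a conductor-like polarizable continuum model of acetonitrile moves the barrier, counted from the separated molecules, by 0.4 kcal/mol, which counts as about the same. Turning to enthalpy, going from electronic energy to enthalpy at B3LYP-D3(BJ)/ma-def2-SVP (with p functions on hydrogen) in a conductor-like polarizable continuum model of acetonitrile moves the barrier, counted from the separated molecules, by 0.6 kcal/mol, which counts as about the same. Free energy comes next, with a 32.7 kcal/mol barrier in free energy (harmonic, 1 atm) above the separated molecules at ωB97M-V/def2-TZVP//B3LYP-D3(BJ)/ma-def2-SVP (with p functions on hydrogen) in a conductor-like polarizable continuum model of acetonitrile. The treatment of the low modes after Grimme leads to a 34.0 kcal/mol barrier in free energy (low modes after Grimme, 1 atm) above the separated molecules at ωB97M-V/def2-TZVP//B3LYP-D3(BJ)/ma-def2-SVP (with p functions on hydrogen) in a conductor-like polarizable continuum model of acetonitrile.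

The standard state of a free energy for dissolved molecules is the reference concentration or pressure at which every species is counted. On the other reference state, the harmonic treatment stands at a 30.8 kcal/mol barrier in free energy (harmonic, 1 M) above the separated molecules at ωB97M-V/def2-TZVP//B3LYP-D3(BJ)/ma-def2-SVP (with p functions on hydrogen) in a conductor-like polarizable continuum model of acetonitrile. The treatment after Grimme on that reference arrives at a 32.1 kcal/mol barrier in free energy (low modes after Grimme, 1 M) above the separated molecules at ωB97M-V/def2-TZVP//B3LYP-D3(BJ)/ma-def2-SVP (with p functions on hydrogen) in a conductor-like polarizable continuum model of acetonitrile.

So far the count has started from the separated molecules. The minimum at the reactant end of the path offers a second start, where the two partners lie together as a complex. Counting from that complex, the calculation arrives at a 23.0 kcal/mol barrier in electronic energy above the complex of the two partners at ωB97M-V/def2-TZVP//B3LYP-D3(BJ)/ma-def2-SVP (with p functions on hydrogen) in a conductor-like polarizable continuum model of acetonitrile. Free energy from this zero appears as a 24.1 kcal/mol barrier in free energy (harmonic, 1 atm) above the complex of the two partners at ωB97M-V/def2-TZVP//B3LYP-D3(BJ)/ma-def2-SVP (with p functions on hydrogen) in a conductor-like polarizable continuum model of acetonitrile. With the low modes after Grimme, the same zero carries a 23.1 kcal/mol barrier in free energy (low modes after Grimme, 1 atm) above the complex of the two partners at ωB97M-V/def2-TZVP//B3LYP-D3(BJ)/ma-def2-SVP (with p functions on hydrogen) in a conductor-like polarizable continuum model of acetonitrile.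

The distance between the two zeros has a figure of its own, taken at the level of the geometries. Counted from the complex of the two partners the barrier in electronic energy at B3LYP-D3(BJ)/ma-def2-SVP (with p functions on hydrogen) in a conductor-like polarizable continuum model of acetonitrile is 3.6 kcal/mol higher than counted from the separated molecules. One caution: in a basis of this size each partner borrows the other's basis functions once the two are close, which lowers the complex and the transition state by a few kcal/mol against the separated molecules (basis-set superposition).

What remains is where the step leads. The step shows a -4.2 kcal/mol reaction energy in electronic energy between the minima at the two ends of the path at B3LYP-D3(BJ)/ma-def2-SVP (with p functions on hydrogen) in a conductor-like polarizable continuum model of acetonitrile. The step also shows a 0.7 kcal/mol reaction energy in electronic energy between the minima at the two ends of the path at ωB97M-V/def2-TZVP//B3LYP-D3(BJ)/ma-def2-SVP (with p functions on hydrogen) in a conductor-like polarizable continuum model of acetonitrile. The calculation adds a 0.4 kcal/mol reaction energy in electronic energy between the separate, relaxed molecules of the two sides at ωB97M-V/def2-TZVP//B3LYP-D3(BJ)/ma-def2-SVP (with p functions on hydrogen) in a conductor-like polarizable continuum model of acetonitrile. The blind forecast of 5.0 kcal/mol for the reaction energy in electronic energy between the separate, relaxed molecules of the two sides at ωB97M-V/def2-TZVP//B3LYP-D3(BJ)/ma-def2-SVP (with p functions on hydrogen) in a conductor-like polarizable continuum model of acetonitrile was 4.6 kcal/mol too high.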